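`C/[N:2]=[C:6](\c1cccc([N+](=O)[O-])c1)[N:9]=[N+:8]=[N-:7]>>C[n:2]1[c:6](-c2cccc([N+](=O)[O-])c2)[n:9][n:8][n:7]1`

`CC(C)(C)/[C:6](=[N:2]\C)[N:9]=[N+:8]=[N-:7]>>CC(C)(C)[c:6]1[n:2](C)[n:7][n:8][n:9]1`

Taken from left to right as drawn, the one reaction is an azide-tetrazole ring closure and so is the other.

Common to the 3-nitrophenyl member and the tert-butyl member is the reacting frame. On the left-hand side of each stands an open chain: a methyl group on N2, a double bond from N2 to C6, and on C6 an azide unit of N9, N8 and N7, attached through N9, with a formal positive charge on N8 and a formal negative charge on N7. On the right-hand side of each stands a tetrazole, and its five-membered ring is built from those same five atoms, with the methyl group on N2. The one bond that the right-hand side has and the left-hand side has not is N2-N7, which closes the ring. No link between two atoms is gone. In the ring as drawn, N2-C6 and N8-N9 each drop to a single bond, C6-N9 rises to a double bond, and the formal charges of the azide unit are gone. The one group changed from member to member stands on C6: a 3-nitrophenyl ring, bound through a ring carbon, in the 3-nitrophenyl member, and a tert-butyl group, bound through its central carbon, in the tert-butyl member. On both sides of each reaction that group sits directly on C6, an atom whose bonds change; the nitro group of the 3-nitrophenyl ring lies further off, at the meta position.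

In the solvent model no structure is relaxed again: reactants and products stand as optimised in the gas phase; either member's reaction energy is a difference between the reactant and the product, each at its lowest located minimum: right-hand side less left-hand side; the reaction energies compared are electronic ones, from the single level B3LYP-D3(BJ)/def2-SVP; lower means more negative or less positive, and a lower member is named only where the two differ by more than 1.0 kcal/mol.

Taken in the gas phase, the reaction energy is -18.1 kcal/mol in the 3-nitrophenyl member's case and -20.2 kcal/mol in the tert-butyl member's: the tert-butyl member is lower in reaction energy by 2.1 kcal/mol.

In a conductor-like polarizable continuum model of toluene the 3-nitrophenyl member shows a reaction energy of -21.0 kcal/mol, the tert-butyl member one of -23.8 kcal/mol, so that the tert-butyl member lies 2.8 kcal/mol lower.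

The difference, the tert-butyl member's reaction energy less the 3-nitrophenyl member's, is itself a reaction energy: that of a formal exchange, the tert-butyl member's reaction run forwards and the 3-nitrophenyl member's run backwards.

From the gas phase to the conductor-like model of toluene, -2.9 kcal/mol is the shift of the 3-nitrophenyl member's reaction energy and -3.6 kcal/mol that of the tert-butyl member's; that takes the difference from -2.1 kcal/mol to -2.8 kcal/mol: a change of 0.7 kcal/mol.

For this class the count runs over 217 pairs, which draw on 176 reactions: signs aside, the median is 3.1 kcal/mol for a reaction energy's shift and 0.2 kcal/mol for a difference's change, and 0.4 kcal/mol bounds the change in eight pairs out of ten; 57 pairs can be ranked in the gas phase, and in the conductor-like model of toluene the ranking is unchanged in 47, reversed in none and lost, as too close, in 10; that count includes this pair.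

In the case of one more pair from this class, the difference in the gas phase serves as the estimate in the conductor-like model of toluene, to within 0.4 kcal/mol eight times out of ten; the lower member stays the lower in 47 of 57 pairs that can be ranked; for a single reaction energy the median shift is 3.1 kcal/mol, two times the difference's 0.2 kcal/mol or more; the 0.4 kcal/mol reflects how the differences scatter, not how accurate the continuum model is.

Held against that rule, this pair's difference changes by 0.7 kcal/mol, outside the rule's 0.4 kcal/mol; and the tert-butyl member keeps the lower reaction energy from the gas phase to the conductor-like model of toluene.

How often such an estimate holds was counted on some computed cases of the class; for further cases it may hold less often.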